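`C[N+:1](C)([O-:8])[CH2:9]/[CH:7]=[CH:3]/C(F)F`

In the reactant, N1 bears two methyl groups, the oxide oxygen O8 and the allylic methylene C9, and a difluoromethyl group sits on C3, at the other end of the alkene from that methylene: `C[N+:1](C)([O-:8])[CH2:9]/[CH:7]=[CH:3]/C(F)F>>C[N:1](C)[O:8][C@H:3](C(F)F)[CH:7]=[CH2:9]`. As drawn, from left to right, this step is a [2,3]-Meisenheimer rearrangement of an allylic amine oxide. N1 carries the formal positive charge of the reactant and O8 the formal negative charge. C9 is joined to C7, and C7 is double-bonded to C3, with C9 and the difluoromethyl group drawn trans across that alkene. C3 carries one hydrogen beside the difluoromethyl group, C7 carries one hydrogen, and C9 carries two. The new bond joins the oxide oxygen to the difluoromethyl-bearing carbon: C3-O8 forms, and C9-N1 breaks. Along the three-carbon chain, C3-C7 drops to a single bond and C7-C9 rises to a double bond. The product `[CH2:9]=[CH:7][C@H:3]([O:8][N:1](C)C)C(F)F` is uncharged. O8 now links N1 to C3, a stereocentre drawn as one configuration that bears hydrogen, the difluoromethyl group and a vinyl group made up of C7 and C9. Both barriers are electronic energies in the gas phase, counted from the reactant at its lowest located minimum, on geometries from B3LYP-D3(BJ)/def2-SVP. This step's barrier reads 9.3 kcal/mol at B3LYP/def2-SVP and 8.6 kcal/mol at B3LYP-D3(BJ)/def2-SVP, a move by -0.7 kcal/mol. The median move among 91 steps of its class computed alike is -0.5 kcal/mol; between -1.2 kcal/mol and +0.2 kcal/mol fall eight of ten moves: this step lies inside that span. The class's median move, -0.5 kcal/mol, is slight, and the allowance is what counts; the B3LYP-D3(BJ)/def2-SVP barrier of a next step computed alike is estimated from its B3LYP/def2-SVP barrier by adding the class's median, and 0.7 kcal/mol is the allowance: no fewer than eight of ten counted steps lay within the allowance. This step's own barriers, 9.3 kcal/mol at B3LYP/def2-SVP and 8.6 kcal/mol at B3LYP-D3(BJ)/def2-SVP, differ by 0.7 kcal/mol; counting the median in, the sum is 8.8 kcal/mol, the distance 0.2 kcal/mol: within the allowance. None of the 91 steps counted is this step. This step's barrier is better taken from ωB97M-V/def2-TZVP, which on the same geometries gives 19.4 kcal/mol.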